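`[N-:1]=[N+:7]=[O:8].C[Si](C)(C)[C:2](C)=[CH2:5]>>C[Si](C)(C)[C@@:2]1(C)[N:1]=[N:7][O:8][CH2:5]1`

`[N-:1]=[N+:7]=[O:8].CC(=O)[C:2](C)=[CH2:5]>>CC(=O)[C@@:2]1(C)[N:1]=[N:7][O:8][CH2:5]1`

Taken from left to right as drawn, each of the two reactions is a 1,3-dipolar cycloaddition of nitrous oxide to an alkene.

Common to the trimethylsilyl member and the acetyl member: the left-hand side holds two molecules, nitrous oxide, a chain N1, N7, O8 with a negative charge drawn on N1 and a positive charge on N7, and an alkene whose double bond is C5-C2, with C5 a methylene end and C2 bearing a methyl group. The right-hand side of each member holds one molecule, with a ring of five atoms: C2, N1, N7, O8, C5. Two bonds form, O8-C5 and N1-C2, the same two in both reactions. O8-N7 drops to a single bond, and C5-C2 drops to a single bond; neither link is gone. The charges drawn on N1 and N7 are gone on the right. The one group that differs stands on C2: a trimethylsilyl group in the trimethylsilyl member, bonded through silicon, and an acetyl group in the acetyl member, bonded through its carbonyl carbon. It keeps that place on both sides, on the alkene carbon at left and on the ring carbon at right: directly on an atom whose bonds change, and one bond from C5.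

Two reaction energies within 1.0 kcal/mol of each other are too close to call; otherwise the more negative one is named as the lower; the four reaction energies are computed at B3LYP-D3(BJ)/def2-SVP for the gas phase; the same structures, optimised at B3LYP-D3(BJ)/def2-SVP, are used for both kinds of energy, and the harmonic frequencies come from that level; for both members the reaction energy is taken between the separate, relaxed molecules of the two sides, right-hand side less left-hand side; a molecule's zero-point-corrected energy takes in, beside the electronic energy, the energy that its harmonic vibrations keep at absolute zero.

In electronic energy, -8.8 kcal/mol is computed as the reaction energy of the trimethylsilyl member, -4.7 kcal/mol as that of the acetyl member: a difference of 4.1 kcal/mol, and the trimethylsilyl member lies lower.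

In the zero-point-corrected energy the reaction energy of the trimethylsilyl member is -5.7 kcal/mol and that of the acetyl member -1.9 kcal/mol; the difference comes to 3.8 kcal/mol, and the lower value belongs to the trimethylsilyl member.

Run the acetyl member's reaction forwards and the trimethylsilyl member's backwards, on paper: the energy of that exchange is the acetyl member's reaction energy less the trimethylsilyl member's.

On going from electronic energy to the zero-point-corrected energy the reaction energy of the trimethylsilyl member shifts by +3.1 kcal/mol, the one of the acetyl member by +2.8 kcal/mol; that takes the difference from +4.1 kcal/mol to +3.8 kcal/mol: a change of 0.3 kcal/mol.

For 242 counted pairs from 211 reactions of the class, a pair's difference changes by a median of 0.2 kcal/mol, against 3.2 kcal/mol for a reaction energy alone, both as sizes; in eight pairs out of ten the change is 0.3 kcal/mol or less; of 177 pairs with a lower member in electronic energy, that member is still the lower in the zero-point-corrected energy in 172, the other one in none, and the call is too close in 5; this pair is one of the pairs counted for the class.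

On a further pair from this class, the difference in the zero-point-corrected energy can be put equal to the one in electronic energy, a rule that is off by 0.3 kcal/mol or less eight times out of ten; in 172 of the 177 ranked pairs the lower member stays the same; a difference changes by 0.2 kcal/mol in the median, a reaction energy on its own shifts by 3.2 kcal/mol: at least twice as much; the accuracy of the harmonic treatment is not what these counts test.

The rule, applied to this pair, misses by 0.3 kcal/mol, within the 0.3 kcal/mol allowed; and the trimethylsilyl member keeps the lower reaction energy from electronic energy to the zero-point-corrected energy.

How often such an estimate holds was counted on some computed cases of the class; for further cases it may hold less often.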